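`C[C:7]1=[CH:9]C[CH:8]=[CH:6]1.O=[N+]([O-])[C:4]#[C:5]C(F)(F)F`

A student asks: what does the barrier of this cycloaddition do when the methyl group on C7 gives way to chlorine?

Let us begin with the drawing, `C[C:7]1=[CH:9]C[CH:8]=[CH:6]1.O=[N+]([O-])[C:4]#[C:5]C(F)(F)F>>C[C:7]1=[CH:6][C@H:8]2C[C@@H:9]1[C:4]([N+](=O)[O-])=[C:5]2C(F)(F)F`. The ring of `C[C:7]1=[CH:9]C[CH:8]=[CH:6]1` holds a diene whose two ends are C9 and C8, and each of these carbons carries one hydrogen. The alkyne `O=[N+]([O-])[C:4]#[C:5]C(F)(F)F` carries a nitro group on C4 and a trifluoromethyl group on C5. C9-C4 and C8-C5 are the two bonds that form. C7 takes part in neither of them, yet it stands next to C9, and the methyl group sits on C7. The chloro member starts from the diene `ClC1=CCC=C1`, with chlorine in that place and everything else the same.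

The forecaster reasoned that an alkyne with these two groups would be very short of electrons. It reasoned that the barrier would then depend on how well the diene gives up electron density. The forecaster expected methyl to help this as a mild donor. The forecaster expected chlorine to pull density away inductively, and it judged that lone-pair donation would offset this only partly. The forecaster concluded that the methyl member would have the lower barrier. It reasoned that one internal group would perturb the diene less than a terminal one would, and it guessed the gap on those grounds.

The setting, unless another is named: electronic energy, ωB97M-V/def2-TZVP//B3LYP-D3(BJ)/def2-SVP, the gas phase, with a barrier measured from the separated molecules. Concerning the order of the two members, the blind forecast that the methyl member would have the lower barrier holds: the barrier in electronic energy above the separated molecules at ωB97M-V/def2-TZVP//B3LYP-D3(BJ)/def2-SVP in the gas phase for the chloro member, 4.5 kcal/mol, is higher than that for the methyl member, 2.2 kcal/mol. The blind forecast of 2.0 kcal/mol for the gap by which the methyl member would lie below the other, both barriers taken in electronic energy above the separated molecules at ωB97M-V/def2-TZVP//B3LYP-D3(BJ)/def2-SVP in the gas phase, came out 0.3 kcal/mol too small, which counts as a hit. Going from the methyl member to the chloro member, the barrier in electronic energy above the separated molecules at ωB97M-V/def2-TZVP//B3LYP-D3(BJ)/def2-SVP in the gas phase of the chloro member lies 2.3 kcal/mol above that of the methyl member.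

Now to the transition states of the two members. At each of them the reacting atoms form a ring of six atoms. The substituent stands next to C9. The bond to ask about is therefore C9-C4, and then its partner C8-C5. By bond order is meant the Wiberg bond order in the IAO basis, by charge the IAO charge, at B3LYP-D3(BJ)/def2-SVP. At the transition state of the methyl member, C8-C5 and C9-C4 are about equally far along, and C8-C5 and C9-C4 are about equally far along at the transition state of the chloro member. Looking across the reacting carbons, the two members are about the same in the mean share of their change in bond order that the two forming bonds have made, the charge on C9, the charge on C8, the charge on C4 and the charge on C5, all at the transition state. How evenly do the two bonds change? The synchronicity at the transition state of the methyl member, 0.90, is smaller than that at the transition state of the chloro member, 0.99. And where on the path does the saddle point sit? The transition state is early in both members.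

In the drawn product C7-C6 rises to a double bond, while C9-C7 and C6-C8 each drop to a single bond and C4-C5 drops from a triple to a double bond. Where does the step end? The reaction energy in electronic energy between the separate, relaxed molecules of the two sides at ωB97M-V/def2-TZVP//B3LYP-D3(BJ)/def2-SVP in the gas phase for the chloro member, -57.6 kcal/mol, is higher than that for the methyl member, -60.8 kcal/mol. Finally, the barrier in electronic energy above the separated molecules at B3LYP-D3(BJ)/def2-SVP in the gas phase for the methyl member, -3.5 kcal/mol, is lower than that for the chloro member, -0.8 kcal/mol.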